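The reaction `C/[N:4]=[C:1](/C)[C:6](=[O:8])[NH:9]O>>C[N:4]([C:1](C)=[C:6]=[O:8])[NH:9]O` starts from an imine: N4 bears a methyl group, and C1 bears a second methyl group and the carbonyl carbon C6. C6 carries O8 and N9, and N9 bears one hydrogen and a hydroxyl group. The reactant is a hydroxamic acid whose carbonyl carbon is bonded to the imine carbon. What changes in this step is this: a nitrogen-nitrogen bond forms, a carbon-nitrogen bond breaks, a carbon-carbon single bond becomes a double bond and a carbon-nitrogen double bond becomes a single bond; the class of this step holds steps that start from one molecule, taken from a public data set and computed anew, that share one pattern of such changes with it. The class takes in which changing bonds share an atom and leaves out all else in a structure; in size the members go up to 9 non-hydrogen atoms. The atoms that change partners form a chain, N4, C1, C6, N9, with the two nitrogens at its ends and no direct bond between them in the reactant. The unit that changes place is N9 with its hydrogen and hydroxyl group: N9-C6 breaks and N9-N4 forms in the same step, which carries this nitrogen from the carbonyl carbon to the imine nitrogen. C6-C1 rises to a double bond, and C1-N4 drops to a single bond. At the saddle point N4, C1, C6 and N9 form a four-membered ring, with O8 outside it. The product is a ketene with a new nitrogen-nitrogen bond: C6 has double bonds to C1 and O8, C1 now bears its methyl group and N4, and N4 bears its methyl group, C1 and N9. Gas phase, electronic energies, barriers from the minimum at the reactant end of the path; the geometries come from B3LYP-D3(BJ)/def2-SVP. -0.3 kcal/mol: by so much this step's barrier moves from B3LYP/def2-SVP, 73.0 kcal/mol, to B3LYP-D3(BJ)/def2-SVP, 72.7 kcal/mol. That move has a median of -0.4 kcal/mol in its class (67 steps computed alike) and runs from -1.0 kcal/mol to 0.0 kcal/mol in eight of ten: this step lies inside that span. In the median the class hardly moves, by -0.4 kcal/mol: what matters is the allowance; take the barrier at B3LYP/def2-SVP of a next step computed alike and add the median of its class; the barrier at B3LYP-D3(BJ)/def2-SVP should lie within 0.6 kcal/mol of that: the sum lay that near in eight of ten or more of the steps counted. This step's own two misses: 0.3 kcal/mol with nothing added, 0.1 kcal/mol with the median added (72.6 kcal/mol against 72.7 kcal/mol); the second is within the allowance. This step is itself among the 67 steps counted.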